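Start with what stands around the reacting atoms in the drawing: `CC/[N:3]=[C:4](\c1ccoc1)[N:1](C)[C:6](C)=O>>CC[N:3](/[C:4](c1ccoc1)=[N:1]/C)[C:6](C)=O`. The step drawn here, read from left to right, is a 1,3-shift of an acyl group between the two nitrogens of an amidine. Note to self, left side: C4 is the carbon between the two nitrogens, double-bonded to N3 and single-bonded to N1, and it bears a furan ring through the ring carbon once removed from the ring oxygen. N3 carries an ethyl group. N1 carries a methyl group and the acetyl group. That gives N1 three carbon neighbours and N3 two. C6 is the carbonyl carbon of that acetyl group, with a methyl group and the carbonyl oxygen on it besides N1. Right side: the acetyl group is on N3, next to the ethyl group, and N1 has the methyl group and C4 as its two neighbours. Bond by bond: C6-N3 forms, C6-N1 breaks, and C6 passes from N1 to N3. N1-C4 rises to a double bond, and C4-N3 drops to a single bond. One level serves throughout, B3LYP-D3(BJ)/def2-SVP, and the energies are electronic; as its zero a barrier has the reactant at its lowest located minimum; nothing was optimised in a solvent model: the gas-phase geometries are kept, and the energy in such a model is computed on them as they are. For this step the calculation gives a barrier of 29.1 kcal/mol in the gas phase and of 27.8 kcal/mol in a conductor-like polarizable continuum model of toluene; that makes a shift of -1.3 kcal/mol. Looking at all 86 counted steps of this class, this change of medium moves the barrier by -1.1 kcal/mol in the median; -2.0 kcal/mol to -0.4 kcal/mol covers eight of ten steps; this step belongs to those counted and lies within that span. Should a further step of the class come up, the barrier in the gas phase less 1.1 kcal/mol serves as the estimate of the one in the conductor-like model of toluene, the margin being 0.9 kcal/mol, the span's greatest distance from the median; the margin speaks of the shift alone and leaves open whether the continuum model is right; the margin of this class is larger than half of its median shift (0.9 kcal/mol against 1.1 kcal/mol): in eight of ten counted steps the barrier shifts the same way, by -2.0 kcal/mol at one end and -0.4 kcal/mol at the other, so the class gives the direction and not the size. With this step's own numbers the rule reads 29.1 kcal/mol less 1.1 kcal/mol, or 28.0 kcal/mol; the calculation in the conductor-like model of toluene gives 27.8 kcal/mol, and that leaves 0.2 kcal/mol, inside the margin; the barrier in the gas phase, left as it is, lies 1.3 kcal/mol from the value computed in the conductor-like model of toluene.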